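`F[C:8]([CH:6]=[CH2:4])=[CH2:7].Clc1ccccc1[CH:1]=[O:5]`

Question: how does the aryl group on C1 change the barrier when the diene `C=CC(=C)F` closes a ring with `O=Cc1ccccc1Cl` or with `N#Cc1cccc(C=O)c1`?

As drawn for the 2-chlorophenyl member, the reaction is `F[C:8]([CH:6]=[CH2:4])=[CH2:7].Clc1ccccc1[CH:1]=[O:5]>>F[C:8]1=[CH:6][CH2:4][O:5][C@@H:1](c2ccccc2Cl)[CH2:7]1`. C1 is the carbonyl carbon and bears the aryl ring directly, and C1 gains a bond, so the group that varies stands on a reacting atom. O5 is the carbonyl oxygen on C1. In the 2-chlorophenyl member the chlorine stands on the ring carbon beside the one that bears C1. In the 3-cyanophenyl member one ring carbon lies between the cyano group and the ring carbon that bears C1. The diene is the same in both members, with fluorine on C8. C7-C1 and C4-O5 form, C8-C6 rises to a double bond, and C1-O5, C4-C6 and C7-C8 drop to single bonds.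

The forecaster reasoned that the barrier would depend chiefly on how electron-poor the carbonyl was made. It reasoned that the cyano group would withdraw electrons strongly through the ring and would add nothing near C1. It thought the chlorine would withdraw less, and it expected the chlorine to twist the aldehyde and get in the way of the diene. The forecaster concluded that both effects would point the same way. The forecaster expected the 3-cyanophenyl member to have the lower barrier, and it guessed how wide the gap would be.

What follows is electronic energy at ωB97M-V/def2-TZVP on geometries from B3LYP-D3(BJ)/def2-SVP in the gas phase, with each barrier counted from the separated molecules, wherever nothing else is named. The blind forecast that the 3-cyanophenyl member would have the lower barrier does not hold: the barrier in electronic energy above the separated molecules at ωB97M-V/def2-TZVP//B3LYP-D3(BJ)/def2-SVP in the gas phase for the 3-cyanophenyl member, 22.8 kcal/mol, is higher than that for the 2-chlorophenyl member, 21.6 kcal/mol. On the size of the gap, the blind forecast of 2.0 kcal/mol for the gap by which the 3-cyanophenyl member would lie below the other, both barriers taken in electronic energy above the separated molecules at ωB97M-V/def2-TZVP//B3LYP-D3(BJ)/def2-SVP in the gas phase, came out 3.2 kcal/mol too large. In the calculation, the barrier in electronic energy above the separated molecules at ωB97M-V/def2-TZVP//B3LYP-D3(BJ)/def2-SVP in the gas phase of the 3-cyanophenyl member lies 1.2 kcal/mol above that of the 2-chlorophenyl member.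

Now the transition states, where the reacting atoms form a ring of six atoms in the endo shape. The bond orders are of Wiberg's kind, in the IAO basis, at B3LYP-D3(BJ)/def2-SVP. The bond to ask about at the substituted carbon is C7-C1, and then C4-O5, which closes the ring at O5. The two members are about the same in the C7-C1 distance, the C4-O5 distance, the share of its change in bond order that C7-C1 has made and the share of its change in bond order that C4-O5 has made, all at the transition state. Along the path, the transition state is central in both members.

The step ends at the six-membered ring of the product. The reaction energy in electronic energy between the separate, relaxed molecules of the two sides at ωB97M-V/def2-TZVP//B3LYP-D3(BJ)/def2-SVP in the gas phase for the 2-chlorophenyl member, -26.5 kcal/mol, is lower than that for the 3-cyanophenyl member, -25.1 kcal/mol.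

One further pair of barriers comes from the level of the geometries. The barrier in electronic energy above the separated molecules at B3LYP-D3(BJ)/def2-SVP in the gas phase for the 2-chlorophenyl member, 16.6 kcal/mol, is lower than that for the 3-cyanophenyl member, 18.0 kcal/mol.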